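Student: When someone quotes "the barrier" for this azide and alkyne closing to a triazole, which number do they mean?

Tutor: Let us begin with the drawn structures. The azide `N#CC[N:8]=[N+:1]=[N-:6]` carries a cyanomethyl group on N8, and N6 is its free end. The alkyne `C[C:5]#[C:7]CO` has a methyl group on C5 and a hydroxymethyl group on C7. In the product `C[c:5]1[n:8](CC#N)[n:1][n:6][c:7]1CO` the bond N8-C5 forms and the bond N6-C7 forms, so a five-membered ring closes. At the saddle point the reacting atoms form a ring of five atoms.

Someone who saw only these structures made a forecast. The forecaster reasoned that the cyano group should make the azide more electrophilic and ease its approach to the alkyne. It reasoned that the two groups on the alkyne would bias the triple bond only weakly, so that the barrier should lie near that of a plain internal alkyne. An internal alkyne was expected to cost somewhat more than a terminal one, while the cyano group was expected to take some of that back. For the reaction energy, the forecaster argued that trading pi bonding for two new sigma bonds and a delocalised ring should release a great deal of energy.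

Now we need a convention for the energies: unless something else is named, an energy here is an electronic energy at ωB97M-V/def2-TZVP on geometries from B3LYP-D3(BJ)/def2-SVP in the gas phase, and a barrier is counted from the separated molecules. For this saddle point the calculation finds a barrier in electronic energy above the separated molecules at ωB97M-V/def2-TZVP//B3LYP-D3(BJ)/def2-SVP in the gas phase that comes to 18.7 kcal/mol. The blind forecast of 23.0 kcal/mol for the barrier in electronic energy above the separated molecules at ωB97M-V/def2-TZVP//B3LYP-D3(BJ)/def2-SVP in the gas phase was 4.3 kcal/mol too high. Across the whole step there is a reaction energy in electronic energy between the separate, relaxed molecules of the two sides at ωB97M-V/def2-TZVP//B3LYP-D3(BJ)/def2-SVP in the gas phase that comes to -75.0 kcal/mol. On that quantity, the blind forecast of -62.0 kcal/mol for the reaction energy in electronic energy between the separate, relaxed molecules of the two sides at ωB97M-V/def2-TZVP//B3LYP-D3(BJ)/def2-SVP in the gas phase was 13.0 kcal/mol too high.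

That is one answer to your question, and the same geometries give others. Side by side, on the geometries optimised at B3LYP-D3(BJ)/def2-SVP, the saddle point's and those of the minima on both sides, the barrier in electronic energy above the separated molecules in the gas phase comes to 11.8 kcal/mol at B3LYP-D3(BJ)/def2-SVP, 10.8 kcal/mol at B3LYP-D3(BJ)/6-31G(d), 16.2 kcal/mol at B3LYP-D3(BJ)/def2-TZVP, 16.3 kcal/mol at ωB97X-D/def2-SVP and 18.7 kcal/mol at ωB97M-V/def2-TZVP. Each can be set against the geometry's own level. With the other small basis, in electronic energy in the gas phase, the change from B3LYP-D3(BJ)/def2-SVP to B3LYP-D3(BJ)/6-31G(d)//B3LYP-D3(BJ)/def2-SVP moves the barrier, counted from the separated molecules, by 1.0 kcal/mol, which counts as about the same. With the triple-zeta basis, in electronic energy in the gas phase, the change from B3LYP-D3(BJ)/def2-SVP to B3LYP-D3(BJ)/def2-TZVP//B3LYP-D3(BJ)/def2-SVP raises the barrier, counted from the separated molecules, by 4.4 kcal/mol. With the other functional, in electronic energy in the gas phase, the change from B3LYP-D3(BJ)/def2-SVP to ωB97X-D/def2-SVP//B3LYP-D3(BJ)/def2-SVP raises the barrier, counted from the separated molecules, by 4.5 kcal/mol.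

The medium is the remaining thing to vary. For acetonitrile, going from the gas phase to a conductor-like polarizable continuum model of acetonitrile at B3LYP-D3(BJ)/def2-SVP, in electronic energy, raises the barrier, counted from the separated molecules, by 2.7 kcal/mol. In the second model of that solvent, going from the gas phase to the SMD (solvation model based on density) continuum model of acetonitrile at B3LYP-D3(BJ)/def2-SVP, in electronic energy, raises the barrier, counted from the separated molecules, by 1.7 kcal/mol. For toluene, going from the gas phase to a conductor-like polarizable continuum model of toluene at B3LYP-D3(BJ)/def2-SVP, in electronic energy, raises the barrier, counted from the separated molecules, by 1.6 kcal/mol. Finally, going from the gas phase to the SMD (solvation model based on density) continuum model of toluene at B3LYP-D3(BJ)/def2-SVP, in electronic energy, moves the barrier, counted from the separated molecules, by 0.3 kcal/mol, which counts as about the same.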